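`O=[c:9]1[o:8][n:6][c:4](-[c:5]2ccccc2Cc2ccccc2)[o:3]1>>O=[C:9]=[O:8].c1ccc(Cc2cccc[c:5]2[N:6]=[C:4]=[O:3])cc1`

`O=[c:9]1[o:8][n:6][c:4](-[c:5]2ccccc2C(F)F)[o:3]1>>O=[C:9]=[O:8].FC(F)c1cccc[c:5]1[N:6]=[C:4]=[O:3]`

As drawn, from left to right, either reaction is a loss of carbon dioxide from a dioxazolone to an isocyanate (the Lossen type).

What stays the same in the benzyl member and the difluoromethyl member is the heterocycle: a five-membered dioxazolone ring joined to a benzene ring. Going round the heterocycle, the carbonyl carbon C9 is bonded to O8 and O3, O8 to N6, N6 to C4, and C4 back to O3. C4 also bears the benzene ring through its carbon C5. In both reactions one new bond forms, C5-N6, and three bonds break: C5-C4, N6-O8 and C9-O3. The benzene ring thus ends up on nitrogen in place of carbon, and the heterocycle opens. C4-O3 rises to a double bond, and O8-C9 rises to a double bond. The one group that differs stands on the benzene ring, on the carbon directly next to C5: a benzyl group in the benzyl member, a difluoromethyl group in the difluoromethyl member. No bond to that ring carbon forms or breaks in either reaction, so the group sits beside a reacting atom and on none. The products are carbon dioxide, made up of C9, O8 and the carbonyl oxygen, and an aryl isocyanate, in which N6, C4 and O3 form the isocyanate group on C5 and the benzyl or difluoromethyl group stands on the neighbouring ring carbon.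

Either member's barrier starts from the reactant at its lowest located minimum; the numbers compared are electronic energies in the gas phase; both levels use one set of geometries, optimised at B3LYP-D3(BJ)/def2-SVP; no lower barrier is named where the two lie within 1.0 kcal/mol.

At M06-2X/def2-TZVP the calculation gives 46.8 kcal/mol for the benzyl member and 48.0 kcal/mol for the difluoromethyl member; the gap is 1.2 kcal/mol, and the lower barrier is the benzyl member's.

The benzyl member comes to a barrier of 42.7 kcal/mol at ωB97M-V/def2-TZVP, the difluoromethyl member to one of 43.0 kcal/mol, a gap of 0.3 kcal/mol: too close to call.

The barriers move by -4.1 kcal/mol for the benzyl member and by -5.0 kcal/mol for the difluoromethyl member between M06-2X/def2-TZVP and ωB97M-V/def2-TZVP; with its sign, as the difluoromethyl member's barrier less the benzyl member's, the gap reads +1.2 kcal/mol and then +0.3 kcal/mol: a move of 0.9 kcal/mol.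

Taking the counted pairs of the class together, 269 pairs of 190 reactions, by size, the median move is 4.6 kcal/mol for a barrier and 0.1 kcal/mol for a gap, and eight gaps of ten move by 0.2 kcal/mol or less; of the 44 pairs whose gap is called at M06-2X/def2-TZVP, the order at ωB97M-V/def2-TZVP is the same in 42, the reverse in none and too close to call in 2; this pair is one of those counted.

With a further pair of the class in view, the gap at M06-2X/def2-TZVP carries over to ωB97M-V/def2-TZVP as it is, within 0.2 kcal/mol in eight cases of ten; a single barrier is another matter: its median move, 4.6 kcal/mol, is at least twice the gap's, 0.1 kcal/mol; these numbers are on the change of level alone, not on how true either level is.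

This pair's own move of the gap, 0.9 kcal/mol, lies beyond the 0.2 kcal/mol that covers eight cases of ten; and the order that is called at M06-2X/def2-TZVP cannot be called at ωB97M-V/def2-TZVP.

How often such an estimate holds was counted on some computed cases of the class; for further cases it may hold less often.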